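The bonds that have to be made and broken are read off the labelled reaction `CC(=O)[CH2:7][C@H:6](c1ccccc1)[O:8][C:1](C)=[O:3]>>CC(=O)/[CH:7]=[CH:6]/c1ccccc1.C[C:1](=[O:8])[OH:3]`. As drawn, from left to right, this step is an ester pyrolysis (syn elimination of an acid from a carboxylic or carbonic ester). One bond forms, H7-O3, and two bonds break, H7-C7 and C6-O8. The reactant `CC(=O)[CH2:7][C@@H:6]([O:8][C:1](C)=[O:3])c1ccccc1` is an acetate ester that also carries a ketone. C6 is a stereocentre as drawn and bears four different substituents: one hydrogen, a phenyl group, the ester oxygen O8 and the methylene carbon C7. C7 stands between C6 and an acetyl group, and H7 is one of its two hydrogens. The ester group runs from C6 through O8 to C1, and C1 carries a methyl group and the carbonyl oxygen O3. The hydrogen H7 therefore ends on O3, while O8 is the oxygen that parts from C6. Three further bonds change order. C7-C6 rises to a double bond, O8-C1 rises to a double bond, and C1-O3 drops to a single bond. The acetyl group on C7 and the phenyl group on C6 are attached to the reacting carbons, but no bond inside either group is on this list. At the transition state, the reacting atoms H7, O3, C1, O8, C6 and C7 form a ring of six atoms, with the ketone's carbonyl group s-cis to the forming C7-C6 double bond. One product, `CC(=O)/[CH:7]=[CH:6]/c1ccccc1`, has a new trans double bond, and C7 and C6 each keep one hydrogen. The other product, `C[C:1](=[O:8])[OH:3]`, is acetic acid, in which O3 now bears the former H7 and O8 is the carbonyl oxygen on C1. On geometries from B3LYP-D3(BJ)/def2-SVP throughout: electronic energies in the gas phase, with barriers from the reactant at its lowest located minimum. This step's barrier is 35.4 kcal/mol at B3LYP-D3(BJ)/def2-SVP and 33.9 kcal/mol at B3LYP-D3(BJ)/def2-TZVP: it moves by -1.5 kcal/mol. Eight of ten of the 95 steps of its class computed alike show a move between -1.9 kcal/mol and 0.0 kcal/mol, with a median of -1.0 kcal/mol: this step lies inside that span. What to allow for on a next step of this class computed alike: 1.0 kcal/mol around the barrier at B3LYP-D3(BJ)/def2-SVP with the class's median added, as in eight of ten or more of these steps. For this step the sum is 34.4 kcal/mol and the barrier at B3LYP-D3(BJ)/def2-TZVP 33.9 kcal/mol: 0.5 kcal/mol apart, within the allowance; taken as it is, the barrier at B3LYP-D3(BJ)/def2-SVP misses that at B3LYP-D3(BJ)/def2-TZVP by 1.5 kcal/mol; this step is itself among the 95 steps counted.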